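Which bonds change in the step `Br[c:4]1[cH:6][cH:5]o[cH:3]1.c1ccc([C:1](c2ccccc2)=[S:8])cc1>>Br[C:4]1=[CH:6][C@H:5]2O[C@@H:3]1[C:1](c1ccccc1)(c1ccccc1)[S:8]2`, and what correction and what margin belong to its barrier?

The step drawn here, read from left to right, is a hetero-Diels-Alder reaction of a diene with a thiocarbonyl compound.

The reacting atoms of the furan are C3 and C5, the two ring carbons bonded to the ring oxygen, and each carries one hydrogen. C3 stands next to C4, the ring carbon that bears the bromine; C5 stands next to C6, which carries a hydrogen. The other molecule is thiobenzophenone: its central carbon C1 bears two phenyl groups and is double-bonded to the sulfur S8, and these two atoms are its reacting atoms. As drawn, the furan ring holds the double bonds C3-C4 and C6-C5, joined by the single bond C4-C6.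

Two bonds form, C3-C1 and C5-S8. C3-C4 drops to a single bond, C6-C5 drops to a single bond, and C4-C6 rises to a double bond. C1-S8 drops to a single bond. The product is a bicycle in which the ring oxygen bridges C3 and C5 and the two-atom chain of C1 and S8 spans the same carbons. C3 now bears a hydrogen, the oxygen and the diphenyl carbon; C5 bears a hydrogen, the oxygen and the sulfur.

B3LYP-D3(BJ)/def2-SVP, gas phase, for energies, geometries and harmonic frequencies alike; in this class two molecules meet at the saddle point, and both barriers count from the separated molecules. The energy that vibrations keep at absolute zero, the zero-point energy, differs between starting point and saddle point: that difference is added to the electronic barrier. The correction of +0.7 kcal/mol carries this step's electronic barrier, 11.5 kcal/mol, to the barrier with zero-point energy, 12.2 kcal/mol. A median correction of +1.4 kcal/mol comes from 148 counted steps of the class; the range +0.9 kcal/mol to +1.8 kcal/mol covers four of five; the step told here lies under that range. An estimate for a further step of the class: its electronic barrier and 1.4 kcal/mol on top, give or take 0.5 kcal/mol; at least four counted steps in five bear that out. The rule's answer for this step is 12.9 kcal/mol, the calculated barrier 12.2 kcal/mol; they part by 0.7 kcal/mol: outside the margin.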